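Notes to self on the formyl shift with ring closure, `CN(C[O:4][CH:8]=O)[CH:2]=[O:9]>>CN1C[O:4][CH:2]1[O:9][CH:8]=O`. The forecaster could see the two drawn structures, the list of bonds that change, the level and the medium. It could see nothing computed: no geometry, no energy, no bond order.

What the drawings say. The reactant `CN([CH:2]=[O:9])C[O:4][CH:8]=O` carries a formate ester on O4 and a formamide whose carbonyl carbon is C2 and whose carbonyl oxygen is O9. In the product `CN1C[O:4][CH:2]1[O:9][CH:8]=O` the nitrogen, the methylene carbon, O4 and C2 make a four-membered ring, and the formyl carbon C8 now hangs on O9. To get there C2-O4 forms, C8-O9 forms, C8-O4 breaks, and C2-O9 drops to a single bond. The reacting atoms C2, O4, C8 and O9 make a ring of four atoms at the transition state.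

The forecast, in short. The forecaster reasoned that adding O4 to C2 should cost the amide its stabilisation. It thought that building the small ring would cost energy as well. The forecaster pictured C8 bridging two oxygens in a tight four-centre array, and it expected poor orbital alignment there. O4 was thought to be a weak nucleophile. From all this the forecaster concluded that the barrier should be high, and it expected the step to be uphill in electronic energy. The forecaster argued that an uphill step of this sort should have its transition state displaced toward the product. On the geometry it expected C8-O4 to be considerably stretched there, and it expected C8-O9 to be noticeably shorter than the breaking bond.

Now the calculation, geometry ahead of energies. Start with the bond that has to let go: the ester bond begins with C8-O4 at 1.34 Å at the reactant end of the path, and the optimised saddle point has C8-O4 at 2.10 Å at the transition state. For this breaking bond, the forecast of 1.95 Å for C8-O4 was 0.15 Å too short, which counts as a hit. The new bond from the formyl carbon to the amide oxygen comes next; the saddle point shows C8-O9 at 1.48 Å, on the way to C8-O9 at 1.35 Å at the product end of the path. The blind forecast of 1.72 Å for C8-O9 at the transition state was 0.24 Å too long. The ring-closing contact is the third length to note: the computed structure has C2-O4 at 1.96 Å, and the ring bond ends as C2-O4 at 1.41 Å at the product end of the path.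

How far has each bond come? A convention to fix for what follows: charges are IAO charges and bond orders are Wiberg bond orders in the IAO basis, at B3LYP-D3(BJ)/def2-SVP. For the two bonds at the formyl carbon, C8-O4 has made 79% of its change in bond order at the transition state, and C8-O9 has made 72% of its change in bond order. For the ring closure, C2-O4 has made 40% of its change in bond order. The old carbonyl keeps a C2-O9 bond order of 1.22. As for the sequence, along the path C2-O4 lags behind C8-O4, and along the path C8-O9 changes before C2-O4; still, along the path the bonds change in one stage. Across the set, on average the three forming and breaking bonds stand at 64% of their change in bond order at the transition state, and the calculation assigns a synchronicity of 0.82 at the transition state. Charges worth keeping for the leaving oxygen: O4 with a charge of -0.35 e at the reactant end of the path, then O4 with a charge of -0.56 e at the transition state. Where the saddle point lies on the path: the blind forecast that the transition state would be late holds: the saddle point is late.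

Energies at the end. The convention: barriers are counted from the minimum at the reactant end of the path; unless something else is named they are given in electronic energy, in the gas phase, at ωB97M-V/def2-TZVP//B3LYP-D3(BJ)/def2-SVP. End to end, the calculation finds a reaction energy of 32.0 kcal/mol in electronic energy between the minima at the two ends of the path at ωB97M-V/def2-TZVP//B3LYP-D3(BJ)/def2-SVP in the gas phase. Two other levels for the climb, for my own reference: one gives a 75.7 kcal/mol barrier in electronic energy above the minimum at the reactant end of the path at B3LYP-D3(BJ)/def2-SVP in the gas phase. The other gives a 78.4 kcal/mol barrier in electronic energy above the minimum at the reactant end of the path at M06-2X/def2-TZVP//B3LYP-D3(BJ)/def2-SVP in the gas phase. The reference value is a 74.8 kcal/mol barrier in electronic energy above the minimum at the reactant end of the path at ωB97M-V/def2-TZVP//B3LYP-D3(BJ)/def2-SVP in the gas phase. Against that value, the blind forecast of 46.0 kcal/mol for the barrier in electronic energy above the minimum at the reactant end of the path at ωB97M-V/def2-TZVP//B3LYP-D3(BJ)/def2-SVP in the gas phase was 28.8 kcal/mol too low.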